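Start with the drawing, `CC(=O)c1ccc([C:8]#[N+:4][N-:5][C:9](C)=[CH2:6])cc1>>CC(=O)c1ccc([C:8]2=[N:4][N:5]=[C:9](C)[CH2:6]2)cc1`, and ask which bonds have to be made and which have to be broken. The step drawn here, read from left to right, is a 1,5-electrocyclisation of an N-vinyl nitrile imine. One bond has to be made, C8-C6, and none has to be broken. What do you have on the left? You have an open chain with formal charges: N4 carries the plus and N5 the minus. C8 is bonded to N4 by a triple bond, N4 to N5 by a single bond, and N5 to C9 by a single bond. C9 is joined by a double bond to C6, the methylene end of the chain. And on the right? You have a neutral molecule with a ring of five atoms, C8, N4, N5, C9 and C6, in which the two nitrogens are neighbours. Which other bonds change as drawn? N5-C9 rises to a double bond. C9-C6 drops to a single bond. C8-N4, a triple bond on the left, is a double bond on the right. What sits at the reacting atoms? C8, one end of the new bond, bears a benzene ring, and that ring has an acetyl group in the para position. C6, the other end, bears two hydrogens, and on the right it is a ring methylene between C8 and C9. C9, the neighbour of C6, bears a methyl group.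

Reaction energies are differences between the reactant and the product, each at its lowest located minimum; both levels are run on one set of geometries, from B3LYP-D3(BJ)/def2-SVP; electronic energies in the gas phase are used throughout. At M06-2X/def2-TZVP this step's reaction energy is -45.5 kcal/mol; at ωB97M-V/def2-TZVP it is -52.0 kcal/mol; the shift is -6.5 kcal/mol. In this class, with 133 steps counted, shifts run from -6.5 kcal/mol to -5.1 kcal/mol in eight cases of ten, with a median of -5.8 kcal/mol; this step is among those counted and lies at the lower end of that span. Given a further step of the class, take 5.8 kcal/mol off its reaction energy at M06-2X/def2-TZVP to estimate the one at ωB97M-V/def2-TZVP, usually to within 0.7 kcal/mol (how far the span above reaches from its median); the margin is on the shift between the two levels alone, not on how accurate either level is. For this step the rule yields -45.5 kcal/mol less 5.8 kcal/mol, that is -51.3 kcal/mol; the calculation at ωB97M-V/def2-TZVP has -52.0 kcal/mol, 0.7 kcal/mol away, inside the margin.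

How often such an estimate holds was counted on some computed cases of the class; for further cases it may hold less often.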